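Bonds to sort out in `C[C:1](=[O:4])[C@@H:6](C1OCCO1)[SiH3:7]>>C/[C:1]([O:4][SiH3:7])=[CH:6]/C1OCCO1`: Si7-O4 forms and Si7-C6 breaks. As drawn, from left to right, this step is a 1,3-shift of a silyl group from carbon to oxygen.

Left side: the reactant is a ketone. C1 carries a methyl group, is double-bonded to O4, and has C6 as its third neighbour. C6 is a stereocentre as drawn, with four different partners: C1, one hydrogen, the silyl group through Si7, and a dioxolane ring. That ring has five atoms, two oxygens and three carbons, and both oxygens are bonded to the one carbon that links it to the chain. Si7 bears three hydrogens, and C6 is its fourth partner.

Right side: the product, an isomer of the reactant, is a silyl enol ether. O4 now bridges C1 and Si7. C1-O4 drops to a single bond, and C6-C1 rises to a double bond. C1 bears the methyl group, O4 and C6, while C6 bears one hydrogen and the dioxolane ring. The double bond is drawn with a defined geometry: the methyl group stands across it from the ring, and O4 stands on the ring's side. The stereocentre at C6 has no counterpart in the product.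

The energies are electronic, in the gas phase; by reaction energy is meant the difference between the reactant and the product, each at its lowest located minimum; the geometries come from B3LYP-D3(BJ)/def2-SVP and stay the same at both levels. The reaction energy of this step is -5.2 kcal/mol at B3LYP-D3(BJ)/def2-SVP, -7.7 kcal/mol at ωB97M-V/def2-TZVP, a shift of -2.5 kcal/mol. Among the 203 steps counted for this class, the median shift is -1.8 kcal/mol and eight of ten fall between -2.6 kcal/mol and -0.4 kcal/mol; among those counted, this step lies inside that span. On a further step of the class, take 1.8 kcal/mol off its reaction energy at B3LYP-D3(BJ)/def2-SVP to estimate the one at ωB97M-V/def2-TZVP, allowing 1.4 kcal/mol, that span's farthest reach from its median; it is the shift's spread that the margin measures: how near either level comes to the true value is another matter. Worked on this step, -5.2 kcal/mol less 1.8 kcal/mol makes -7.0 kcal/mol; at ωB97M-V/def2-TZVP the calculation gives -7.7 kcal/mol, 0.7 kcal/mol away, inside the margin.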